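The forecaster thought first of an acyl shift on seeing `[H]/[N:5]=[C:3](\N)[C:8](C)(O)[C:4](N)=O` beside `C/[C:8](O)=[C:3](\N)[NH:5][C:4](N)=O`. In the reactant the carboxamide carbon C4 is bonded to C8, the carbon that also bears a methyl and a hydroxyl group. In the product C4 is bonded to N5, the nitrogen of the neighbouring amidine unit. Between the two drawn structures N5-C4 forms and C4-C8 breaks. The C3-C8 bond rises to a double bond, and N5-C3 drops to a single bond. The reacting atoms N5, C3, C8 and C4 make up a ring of four atoms at the transition state.

The forecaster pictured the lone pair on N5 attacking C4, with the electrons of the breaking bond pushed toward C3. It reasoned that a four-membered arrangement would align the nitrogen and the breaking bond poorly, so that the barrier should be high. The forecaster argued that some features would moderate this. The carbonyl group was thought to take up the charge developing at C4, and the amino group on C3 was expected to make N5 a reasonable nucleophile. The forecaster assumed that the two sides would be roughly balanced in energy, and it reasoned that the transition state should therefore be central. Both changing bonds were expected to be stretched there, and the forming bond was expected to be the somewhat shorter of the two.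

The saddle point and the energies are the RGD1 data set's: electronic energies at B3LYP-D3/TZVP in the gas phase, each side as the set optimised it. The set assigned the saddle point to this reaction with a trained classifier and reports no path followed from it at a DFT level. Bond orders (Wiberg, IAO basis) and IAO charges are ours, at B3LYP-D3(BJ)/def2-SVP on the set's geometries.

The geometry of the four-membered ring comes next. The calculation gives N5-C4 at 1.49 Å and C4-C8 at 2.01 Å at the transition state. The bond orders of the same two bonds are a bond order of 0.86 for N5-C4 and a bond order of 0.44 for C4-C8. On how far each has changed: N5-C4 stands at 82% of its change in bond order, and C4-C8 stands at 52% of its change in bond order. On the pair as a whole: the two forming and breaking bonds have made 67% of their change in bond order on average. The other two ring bonds show a bond order of 1.14 for C3-C8 and a bond order of 1.33 for N5-C3.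

The energies come after the geometry. The calculation gives a 64.2 kcal/mol barrier above the reactant. For the balance between the two sides it gives a reaction energy of 14.9 kcal/mol. At this level the reaction is more uphill than the rough balance that the forecaster assumed. The back reaction has a 49.3 kcal/mol reverse barrier above the product.

The verdicts can now be set out item by item. On the forming bond: the blind forecast of 1.92 Å for N5-C4 at the transition state was 0.43 Å too long. On the breaking bond: the forecast of 2.02 Å for C4-C8 was 0.01 Å too long, which counts as a hit. On the position of the saddle point: the blind forecast that the transition state would be central does not hold: the saddle point is late. On the height of the barrier: the blind forecast of 39.0 kcal/mol for the barrier was 25.2 kcal/mol too low.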